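`C[C@@H]1C(=O)O[C@H]2C[C@H](C)C(CC[C:5](C)=[O:1])=CC[C@@H]21.[RuH:6]<-1<-2<-3<-4<-5<-6(<-[cH]7[cH]1[cH]2[cH]5[cH]4[cH]37)[N](CC[NH2:4]6)S(C)(=O)=O`

You asked what becomes of the ketone here. The organic partner is a five-membered lactone fused to a seven-membered carbocycle, and one alkene carbon of that carbocycle carries a two-carbon chain ending in a methyl ketone, with C5 as the carbonyl carbon and O1 as its oxygen. That ketone end is where it meets the metal partner, and the lactone stays apart from the chemistry. Here is the step: `C[C@@H]1C(=O)O[C@H]2C[C@H](C)C(CC[C:5](C)=[O:1])=CC[C@@H]21.[RuH:6]<-1<-2<-3<-4<-5<-6(<-[cH]7[cH]1[cH]2[cH]5[cH]4[cH]37)[N](CC[NH2:4]6)S(C)(=O)=O>>C[C@@H]1C(=O)O[C@H]2C[C@H](C)C(CC[C@@H:5](C)[OH:1])=CC[C@@H]21.[Ru:6]1<-2<-3<-4<-5<-6([N](CC[NH:4]1)S(=O)(C)=O)<-[cH]1[cH]6[cH]5[cH]2[cH]3[cH]41`.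

Energies and coordinates were taken from a neural network potential, OrbMol v2. At the start Ru6 holds benzene and a mesylated ethylenediamine, and the arene stays on the metal throughout the drawing. The sulfonyl-bearing nitrogen also stays on Ru6, while N4 is the other nitrogen of the diamine. In kind, the step is a transfer of two hydrogens, one from ruthenium and one from nitrogen, to a carbonyl group. By the drawing, C5-H6 and O1-H4 form, and Ru6-H6 and N4-H4 break. The two molecules lie together as a single complex at the start and at the end. This is one step of the cycle, from a complex taken as formed.

The drawing leaves two things open. How far has each hydrogen travelled at the top of the path? Do the two cross as one event, or one after the other?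

In the reactant form, H6 is the hydride on Ru6, H4 is one of the two hydrogens on N4, and C5 carries its double bond to O1. The hydride still bridges metal and carbon at the saddle point, nearer to carbon, while the proton is on the move. For the hydride, C5-H6 is 1.24 Å in the transition state, and Ru6-H6 is 1.83 Å in the transition structure. For the proton, O1-H4 is 1.26 Å at the saddle, and N4-H4 comes to 1.23 Å at the saddle point. Around them, O1-C5 is 1.33 Å at the transition state, and Ru6-N4 is 2.08 Å at the saddle point. Along the two paths, the angle Ru6-H6-C5 is 153° in the transition state, and the angle N4-H4-O1 measures 167° at the saddle point. In the product form, C5 is a secondary alcohol carbon holding the former H6, its methyl and its chain, O1 is the hydroxyl oxygen with the former H4, and N4 is an amido nitrogen on Ru6 with one hydrogen left. No bond lengths are given for the start and the end, as too few were checked.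

How much does all this cost? OrbMol v2 imitates ωB97M-V/def2-TZVPD; a small network trained at that level on like steps corrected its electronic energies. The electronic energies include no zero-point energy, and a hydrogen moves in this step. Energies are gas-phase electronic energy, measured from the starting minimum. Going forward, the step meets a barrier of 19.2 kcal/mol. The start is one located arrangement of the partners, in one conformer, which need not be the lowest. The step ends 7.3 kcal/mol above its start, and that leaves 11.9 kcal/mol for the reverse step.

Does the path pause between start and end? A stop on the way, at an ion pair in which only the hydride has moved, is not ruled out by this method, and it would mean a second saddle point.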